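The propyl member: `CCC[C:2]1=[C:9](C#N)[C:6](=[O:4])[C:10](=[O:3])[O:7]1>>CCC[C:2]([C:9](C#N)=[C:6]=[O:4])=[O:7].[C-:10]#[O+:3]`. The 3-pyridyl member: `N#C[C:9]1=[C:2](c2cccnc2)[O:7][C:10](=[O:3])[C:6]1=[O:4]>>N#C[C:9]([C:2](c1cccnc1)=[O:7])=[C:6]=[O:4].[C-:10]#[O+:3]`. The pair shown is made of two reactions of a single class: each time, from left to right as drawn, a loss of carbon monoxide from a furan-2,3-dione to an alpha-oxoketene.

One group separates the two structures: C2 bears a propyl group in the propyl member and a 3-pyridyl group in the 3-pyridyl member. The left-hand side of each reaction is one molecule, a five-membered ring with two carbonyl groups and a cyano group on it. Its ring atoms run O7, C2, C9, C6, C10, and C10 is bonded back to O7. C6 carries O4, C10 carries O3, and C9 carries the cyano group. The right-hand side of each reaction holds two molecules: an open chain that keeps every ring atom except C10, and carbon monoxide, made of C10 and O3. O7-C10 and C10-C6 are gone, and the ring with them. O7-C2 rises to a double bond, and C6-C9 rises to a double bond. C10-O3, double on the left-hand side, is drawn triple on the right-hand side, with a formal negative charge on C10 and a formal positive charge on O3. C9-C2 drops to a single bond. On the left-hand side the changed group is bonded to the ring carbon C2, itself an atom whose bonds change, and O7, next to C2, is one end of a bond that breaks. On the right-hand side the group is bonded to C2 as a ketone carbon, double-bonded to O7 and single-bonded to C9.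

In the solvent model no structure is relaxed again: reactants and products stand as optimised in the gas phase; one definition serves both members: right-hand side less left-hand side, taken between the separate, relaxed molecules of the two sides; reaction energies are ranked with their signs, the more negative being the lower, and not ranked at 1.0 kcal/mol or less apart; what is compared throughout is the electronic reaction energy at B3LYP-D3(BJ)/def2-SVP. The propyl member's reaction energy in the gas phase amounts to 23.2 kcal/mol, the 3-pyridyl member's to 26.3 kcal/mol, so that the propyl member lies 3.1 kcal/mol lower. For the reaction energy in a conductor-like polarizable continuum model of acetonitrile the calculation returns 25.8 kcal/mol for the propyl member and 28.1 kcal/mol for the 3-pyridyl member: a difference of 2.3 kcal/mol, and the propyl member lies lower. The 3-pyridyl member's reaction energy less the propyl member's equals the energy of an exchange on paper, in which the 3-pyridyl member's reaction runs forwards and the propyl member's backwards. As the medium changes, the propyl member's reaction energy shifts by +2.6 kcal/mol, the 3-pyridyl member's by +1.8 kcal/mol; the difference was +3.1 kcal/mol and becomes +2.3 kcal/mol: a change of 0.8 kcal/mol. For 387 counted pairs from 281 reactions of the class, by size, reaction energies shift by 1.8 kcal/mol in the median and differences change by 0.4 kcal/mol; eight in ten differences change by no more than 1.0 kcal/mol; of 227 pairs with a lower member in the gas phase, that member is still the lower in the conductor-like model of acetonitrile in 215, the other one in 1, and the call is too close in 11; the pairs counted for the class include this pair. If a further pair from the class is to be judged, the difference in the gas phase is kept as the estimate in the conductor-like model of acetonitrile, with 1.0 kcal/mol either way covering eight cases out of ten; in 215 of the 227 ranked pairs the lower member stays the same; for a single reaction energy the median shift is 1.8 kcal/mol: at least twice a difference's 0.4 kcal/mol; what is measured is the change of medium, not the error of the continuum model. This pair: a change of 0.8 kcal/mol in the difference, within the 1.0 kcal/mol that covers eight pairs in ten; the ranking is the same both times: the propyl member lies lower in the gas phase and in the conductor-like model of acetonitrile.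

How often such an estimate holds was counted on some computed cases of the class; for further cases it may hold less often.

The gas-phase reaction energies are better taken from ωB97M-V/def2-TZVP, which on the same geometries gives +15.4 kcal/mol for the propyl member and +16.7 kcal/mol for the 3-pyridyl member. In acetonitrile, by the same solvent shifts as above, they become +18.0 kcal/mol for the propyl member and +18.5 kcal/mol for the 3-pyridyl member, so there the two reaction energies are too close to rank.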